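The ring of atoms in which the bonds change can be traced in the reaction as drawn, `[CH:8]#[N+:2][NH-:4].C1CC1[C:9]#[CH:1]>>C1CC1[c:9]1[nH:4][n:2][cH:8][cH:1]1`: at the saddle point the reacting atoms C8, N2, N4, C9 and C1 form a ring of five atoms, closed by the contact between C1 and C8. Three of those atoms come from `[CH:8]#[N+:2][NH-:4]`. There C8 carries one hydrogen and a triple bond to N2, N2 bears a formal positive charge, and N4, joined to N2 by a single bond, carries one hydrogen and a formal negative charge. The chain thus has C8 at one end, N4 at the other and N2 between them. The remaining two atoms come from the alkyne `C1CC1[C:9]#[CH:1]`, whose triple bond joins C1, the terminal carbon with its hydrogen, to C9, the carbon that bears the cyclopropyl group.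

The labels pair the ends of the two reactants: C8 goes to C1, and N4 goes to C9. So two bonds form, C8-C1 and N4-C9, one at each end of the chain. No bond breaks as drawn. The product is the pyrazole `C1CC1[c:9]1[nH:4][n:2][cH:8][cH:1]1`, whose ring runs C9, N4, N2, C8, C1 and has five atoms. C8-N2 and C1-C9 are triple bonds in the reactants and ring bonds in the product, and N2-N4 is a ring bond there too. Both formal charges of `[CH:8]#[N+:2][NH-:4]` are gone from the product as drawn, and N4 still carries its hydrogen, on the ring atom next to C9. What remains to ask is how high the barrier of this step stands.

Energies are electronic, at B3LYP-D3(BJ)/def2-SVP; the barrier is counted from the complex of the two partners; each number in a solvent rests on single points at the gas-phase geometries and is set against the gas phase; 0.5 kcal/mol or less counts as about the same. For this step the calculation gives a barrier of 12.9 kcal/mol in the gas phase. For acetonitrile, the conductor-like model raises the barrier by 0.3 kcal/mol; SMD lowers it by 0.4 kcal/mol: both count as about the same as in the gas phase. For toluene, the conductor-like model raises the barrier by 0.2 kcal/mol; SMD lowers it by 0.3 kcal/mol: both count as about the same as in the gas phase. Between the two solvents in the conductor-like model the barrier differs by 0.1 kcal/mol, which counts as about the same. C9 keeps its cyclopropyl group through the step, and C1 and C8 each keep their hydrogen. Charges are IAO charges. The labelled atoms are C8, N2 and N4 of the three-atom reactant and C9 and C1 of the alkyne: at them the new bonds C8-C1 and N4-C9 form, and C8-N2, C1-C9 and N2-N4 change their bond order in the same step. At the transition state the labelled atoms bear 0.22 e less charge, signs aside, than at the reactant end of the path. Take 100 steps computed alike whose labelled atoms bear over 0.10 e less charge, signs aside, at the transition state: acetonitrile in the conductor-like model lowers the barrier in 31 of them, leaves it about the same in 36 and raises it in 33; this step is among the 36 with about the same barrier; in SMD acetonitrile leaves this step's barrier about the same.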